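I start with the bonds in `[CH2:9]=[N+:1]=[N-:6].C1CC[C:5](C2OCCO2)=[CH:3]C1>>C1CC[C@:5]2(C3OCCO3)[CH2:9][N:1]=[N:6][C@@H:3]2C1`. C9-C5 forms. N6-C3 forms. Those are the two new bonds, and nothing comes apart. C9-N1 drops to a single bond. C5-C3 drops to a single bond. On one side I have a chain of three atoms, C9, N1 and N6, with a positive formal charge on N1 and a negative one on N6. On the other I have a six-membered carbon ring whose double bond joins C5 and C3. C5 carries the ring with two oxygens. C3 carries one hydrogen. So C9 goes to the substituted carbon, and N6 goes to the carbon with the hydrogen. As drawn, from left to right, this step is a 1,3-dipolar cycloaddition of a diazo compound to an alkene.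

At the saddle point the reacting atoms form a ring of five atoms: C9, N1, N6, C3 and C5. That saddle point and the minima on both sides were optimised at B3LYP-D3(BJ)/def2-SVP. Every other level here is a single point on those geometries. So I have three questions. How high is the barrier at each level? How large is the reaction energy at each level? How far does each barrier lie from the one at the geometry's own level?

What follows is electronic energy at B3LYP-D3(BJ)/def2-SVP in the gas phase, with each barrier counted from the separated molecules, wherever nothing else is named. For this step the calculation finds a 14.3 kcal/mol barrier at B3LYP-D3(BJ)/def2-SVP in the gas phase, in electronic energy, above the separated molecules. Now the single points, one level at a time. I begin with the other basis set of small name, which brings a 12.9 kcal/mol barrier at B3LYP-D3(BJ)/6-31G(d)//B3LYP-D3(BJ)/def2-SVP in the gas phase, in electronic energy, above the separated molecules. A different functional with a different basis set brings a 16.6 kcal/mol barrier at PBE0-D3(BJ)/def2-TZVP//B3LYP-D3(BJ)/def2-SVP in the gas phase, in electronic energy, above the separated molecules. The remaining level gives an 18.5 kcal/mol barrier at ωB97X-D/6-311+G(d,p)//B3LYP-D3(BJ)/def2-SVP in the gas phase, in electronic energy, above the separated molecules.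

Now the reaction energies, in the same order. I begin with a reaction energy of -33.6 kcal/mol at B3LYP-D3(BJ)/def2-SVP in the gas phase, in electronic energy, between the separate, relaxed molecules of the two sides. Then comes a reaction energy of -36.8 kcal/mol at B3LYP-D3(BJ)/6-31G(d)//B3LYP-D3(BJ)/def2-SVP in the gas phase, in electronic energy, between the separate, relaxed molecules of the two sides. Next stands a reaction energy of -37.7 kcal/mol at PBE0-D3(BJ)/def2-TZVP//B3LYP-D3(BJ)/def2-SVP in the gas phase, in electronic energy, between the separate, relaxed molecules of the two sides. I close this round with a reaction energy of -39.2 kcal/mol at ωB97X-D/6-311+G(d,p)//B3LYP-D3(BJ)/def2-SVP in the gas phase, in electronic energy, between the separate, relaxed molecules of the two sides.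

Now the differences in the barrier, level by level. Set against B3LYP-D3(BJ)/def2-SVP, B3LYP-D3(BJ)/6-31G(d)//B3LYP-D3(BJ)/def2-SVP lowers the barrier, counted from the separated molecules, by 1.4 kcal/mol; both barriers are in electronic energy in the gas phase. Next, set against B3LYP-D3(BJ)/def2-SVP, PBE0-D3(BJ)/def2-TZVP//B3LYP-D3(BJ)/def2-SVP raises the barrier, counted from the separated molecules, by 2.3 kcal/mol; both barriers are in electronic energy in the gas phase. Finally, set against B3LYP-D3(BJ)/def2-SVP, ωB97X-D/6-311+G(d,p)//B3LYP-D3(BJ)/def2-SVP raises the barrier, counted from the separated molecules, by 4.2 kcal/mol; both barriers are in electronic energy in the gas phase.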